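`C[Si](C)(C)[C:8]1=[CH:5][O:7][C:9]1(C)C>>C[Si](C)(C)[C:8](=[C:9](C)C)[CH:5]=[O:7]` and `CCC(=O)[C:8]1=[CH:5][O:7][C:9]1(C)C>>CCC(=O)[C:8]([CH:5]=[O:7])=[C:9](C)C`.

The pair shown is made of two reactions of a single class: each time, from left to right as drawn, a four-electron ring opening of a 2H-oxete.

Both the trimethylsilyl member and the propanoyl member have on the left-hand side a four-membered ring with one double bond and two methyl groups on one ring carbon. Around the ring run C8, C5, O7 and C9: C8 and C5 share the double bond, C5 carries a hydrogen, O7 bridges C5 and C9, and C9 bears the two methyl groups and closes the ring onto C8. The right-hand side of each member is an open chain, an aldehyde whose carbon is C5 and whose oxygen is O7, with C8 joined to C9 by a double bond. O7-C9 breaks, and that is the one bond lost. O7-C5 rises to a double bond, C8-C9 rises to a double bond, and C5-C8 drops to a single bond. The one group changed stands on C8: a trimethylsilyl group, bound through silicon, in the trimethylsilyl member, and a propanoyl group, bound through its carbonyl carbon, in the propanoyl member. It sits on an atom whose bonds change, on both sides: on the left C8 is a ring atom, on the right an alkene carbon bound to C5.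

Lower means more negative or less positive, and a lower member is named only where the two differ by more than 1.0 kcal/mol; the structures of reactants and products were optimised once, at B3LYP-D3(BJ)/def2-SVP, and both levels use them; the reaction energies compared are electronic ones, for the gas phase; for both members the reaction energy is taken between the reactant and the product, each at its lowest located minimum, right-hand side less left-hand side.

At B3LYP-D3(BJ)/def2-SVP the reaction energy of the trimethylsilyl member is -17.3 kcal/mol and that of the propanoyl member -16.0 kcal/mol; the two differ by 1.3 kcal/mol, with the trimethylsilyl member the lower.

The trimethylsilyl member has a reaction energy of -17.5 kcal/mol at B3LYP-D3(BJ)/def2-TZVP, the propanoyl member one of -16.6 kcal/mol; with a difference of 0.9 kcal/mol no lower member is named.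

On paper, the propanoyl member's reaction forwards and the trimethylsilyl member's backwards add up to an exchange, whose energy is the propanoyl member's reaction energy less the trimethylsilyl member's.

The step from B3LYP-D3(BJ)/def2-SVP to B3LYP-D3(BJ)/def2-TZVP changes the reaction energy of the trimethylsilyl member by -0.2 kcal/mol and that of the propanoyl member by -0.6 kcal/mol; with its sign, the difference is +1.3 kcal/mol before and +0.9 kcal/mol after the change, 0.4 kcal/mol apart.

From 263 reactions of this class 367 pairs were formed and counted: the median shift of a reaction energy is 0.9 kcal/mol in size, the median change of a difference 0.6 kcal/mol; eight in ten differences change by 1.2 kcal/mol or less; of 302 pairs with a lower member at B3LYP-D3(BJ)/def2-SVP, that member is still the lower at B3LYP-D3(BJ)/def2-TZVP in 285, the other one in none, and the call is too close in 17; this pair is one of the pairs counted for the class.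

If a pair is a new one of this class, take the difference at B3LYP-D3(BJ)/def2-TZVP to be its value at B3LYP-D3(BJ)/def2-SVP: within 1.2 kcal/mol of that value eight times out of ten; of the 302 ranked pairs the ranking survives in 285; a difference changes by 0.6 kcal/mol in the median, a reaction energy on its own shifts by 0.9 kcal/mol: more, though not twice as much; whether either level is right in itself, these counts do not say.

Held against that rule, this pair's difference changes by 0.4 kcal/mol, within the rule's 1.2 kcal/mol; at B3LYP-D3(BJ)/def2-SVP the lower reaction energy belongs to the trimethylsilyl member; at B3LYP-D3(BJ)/def2-TZVP the call is too close.

How often such an estimate holds was counted on some computed cases of the class; for further cases it may hold less often.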